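How far along its path does the saddle point of the step `CC(=O)[C:5]#[N+:7][N-:8]C.C[C@@H](C(F)(F)F)[CH:6]=[O:1]>>CC(=O)[C:5]1=[N:7][N:8](C)[C@H:6]([C@@H](C)C(F)(F)F)[O:1]1` lie, and where does that place it among the steps of its class?

Two bonds have to be made, C5-O1 and N8-C6, and none has to be broken outright. C5-N7 drops to a double bond, and O1-C6 drops to a single bond. N7 and N8 are joined by a single bond as drawn on both sides of the arrow. The two partners are `C[N-:8][N+:7]#[C:5]C(C)=O`, with the chain C5, N7, N8, and the aldehyde `C[C@H]([CH:6]=[O:1])C(F)(F)F`, with its carbonyl carbon C6 and carbonyl oxygen O1. In the first partner N7 carries a formal positive charge and N8 a formal negative charge, while the drawn product `CC(=O)C1=NN(C)[C@H]([C@@H](C)C(F)(F)F)O1` carries no formal charges.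

As drawn, from left to right, this step is a 1,3-dipolar cycloaddition of a nitrile imine to a carbonyl group.

The carbon end of the chain, C5, carries an acetyl group, whose carbonyl carbon is bonded directly to C5, and it has no hydrogen. The nitrogen end, N8, carries a methyl group. N7, in the middle, is bonded only to C5 and N8. In the aldehyde, C6 carries one hydrogen and a carbon that bears a methyl group, a trifluoromethyl group and a hydrogen, and this neighbouring carbon is drawn with a defined configuration on both sides of the arrow. O1 has no partner but C6.

The new bonds pair the carbon end of the chain with the carbonyl oxygen, and the nitrogen end with the carbonyl carbon. In the product the ring runs C5, N7, N8, C6, O1 and back to C5. There C5 keeps its acetyl group, N8 keeps its methyl group, and C6 holds O1, N8, its hydrogen and the side chain, with a defined configuration as drawn. At the saddle point the reacting atoms form a ring of five atoms.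

A bond's progress is the share made of its change in Wiberg bond order from end to end of the path; the energies, electronic, in the gas phase, at B3LYP-D3(BJ)/def2-SVP, count from the complex of the two partners. The step has a barrier of 8.8 kcal/mol and a reaction energy of -40.0 kcal/mol. The saddle point has C5-O1 at 2.16 Å (bond order 0.20) and N8-C6 at 2.09 Å (bond order 0.34). At the saddle point the two forming bonds have come 26% of their way on the mean; its class, 62 steps computed alike, has a median of 26%, with eight of ten from 25% to 29%: this step lies at that median. Of these steps the half with a reaction energy of -43.1 kcal/mol or under has its saddle points at a median of 26%, the other half at 27%: within a point of each other: in this class the two halves do not part; this step is of the less downhill half. Three classes computed alike, in the order of their median reaction energies, each with that median and with the median of how far the bonds have come at its saddle points: this step's class, 62 steps: -43.1 kcal/mol, 26%; a retro-Diels-Alder loss of dinitrogen from a 3,6-dihydropyridazine to a diene, 337 steps: -31.5 kcal/mol, 39%; a loss of carbon dioxide from a 1,3,4-oxathiazol-2-one to a nitrile sulfide, 210 steps: +8.4 kcal/mol, 62%. On a next step of this step's class allow for 3 points to either side of the class's median: eight of ten or more of its steps lie within that.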